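I start with what is drawn: `c1ccc([C:5]#[N+:3][S-:7])cc1.OC[C:2]#[CH:6]>>OC[c:2]1[c:5](-c2ccccc2)[n:3][s:7][cH:6]1`. The first molecule is `c1ccc([C:5]#[N+:3][S-:7])cc1`. A phenyl ring sits on C5. C5 is joined to N3, and N3 is joined to S7. N3 carries a formal plus charge and S7 a formal minus charge. The second molecule is `OC[C:2]#[CH:6]`. It has a triple bond between C2 and C6. C2 carries the hydroxymethyl group, and C6 carries a hydrogen.

C5 and S7 are the two ends that need new partners. C2 and C6 are the two carbons on offer. I see two ways to pair them.

On one path C5-C2 forms and S7-C6 forms. That is the substituted carbon at carbon path, and its product is `OC[c:2]1[cH:6][s:7][n:3][c:5]1-c1ccccc1`. On the other path C5-C6 forms and S7-C2 forms. That is the substituted carbon at sulfur path, drawn as `c1ccc([C:5]#[N+:3][S-:7])cc1.OC[C:2]#[CH:6]>>OC[c:2]1[s:7][n:3][c:5](-c2ccccc2)[cH:6]1`, and its product is `OC[c:2]1[cH:6][c:5](-c2ccccc2)[n:3][s:7]1`. Each path makes one carbon-carbon bond and one carbon-sulfur bond. Each product is drawn with a five-membered ring. In `OC[c:2]1[cH:6][s:7][n:3][c:5]1-c1ccccc1` the hydroxymethyl group and the phenyl ring sit on neighbouring ring atoms, C2 and C5. In `OC[c:2]1[cH:6][c:5](-c2ccccc2)[n:3][s:7]1` C6 stands between those two atoms.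

What would one guess from the structures alone? The forecaster reasoned that the hydroxymethyl group would polarize the triple bond very little. It reasoned that orbital arguments would then give little to choose between the two orientations. The forecaster expected that the phenyl ring and the hydroxymethyl group would have to approach each other closely on the path with C5-C2, and that this would cost energy. It thought that the long-bonded sulfur end would accommodate C2 and its group. The forecaster expected that the substituted carbon at sulfur path would have the lower barrier. It reasoned that the hydroxymethyl group was small and electronically bland, and it guessed a figure for the gap from that.

I need energies now: unless something else is named, barriers are counted from the separated molecules and given in electronic energy, in the gas phase, at ωB97M-V/def2-TZVP//B3LYP-D3(BJ)/def2-SVP. As to the ordering of the two barriers, the blind forecast that the substituted carbon at sulfur path would have the lower barrier holds: the barrier in electronic energy above the separated molecules at ωB97M-V/def2-TZVP//B3LYP-D3(BJ)/def2-SVP in the gas phase on the substituted carbon at carbon path, 10.7 kcal/mol, is higher than that on the substituted carbon at sulfur path, 9.4 kcal/mol. The blind forecast of 1.5 kcal/mol for the gap by which the substituted carbon at sulfur path would lie below the other, both barriers taken in electronic energy above the separated molecules at ωB97M-V/def2-TZVP//B3LYP-D3(BJ)/def2-SVP in the gas phase, came out 0.2 kcal/mol too large, which counts as a hit.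

Now I walk each path to its transition state. How far have the forming bonds come there? The bond orders are of Wiberg's kind, in the IAO basis, at B3LYP-D3(BJ)/def2-SVP. The transition state is early in both paths.

I take the substituted carbon at carbon path. C5-C2 has covered 19% of the way to its product bond order at the transition state of the substituted carbon at carbon path, and S7-C6 has covered 21% of the way to its product bond order. At the transition state of the substituted carbon at carbon path, S7-C6 and C5-C2 are about equally far along.

Now I cross to the substituted carbon at sulfur path, with its own pair of bonds. C5-C6 has covered 20% of the way to its product bond order at the transition state of the substituted carbon at sulfur path, and S7-C2 has covered 17% of the way to its product bond order.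

I set the two saddle points side by side. The two paths are about the same in the mean share of their change in bond order that the two forming bonds have made and the synchronicity, all at the transition state.

I turn back to the energies of those two saddle points. The barrier in electronic energy above the separated molecules at ωB97M-V/def2-TZVP//B3LYP-D3(BJ)/def2-SVP in the gas phase of the substituted carbon at sulfur path lies 1.3 kcal/mol below that of the substituted carbon at carbon path, and the substituted carbon at sulfur path is favoured over the substituted carbon at carbon path, of the paths computed.

Next I look at the two product sides. The reaction energy in electronic energy between the separate, relaxed molecules of the two sides at ωB97M-V/def2-TZVP//B3LYP-D3(BJ)/def2-SVP in the gas phase on the substituted carbon at carbon path, -86.9 kcal/mol, and that on the substituted carbon at sulfur path, -86.9 kcal/mol, are about the same.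

One more check remains, on the same pair of barriers at the level of the geometries. The barrier in electronic energy above the separated molecules at B3LYP-D3(BJ)/def2-SVP in the gas phase on the substituted carbon at sulfur path, 5.3 kcal/mol, is lower than that on the substituted carbon at carbon path, 7.2 kcal/mol.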